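A: On seeing `Oc1cc[cH:3][nH:9]1` and `OC1=CC=[C-:3][NH2+:9]1`, the forecaster thought of an intramolecular shift of a hydrogen between two neighbouring ring atoms. H3 sits on C3, and C3 is bonded to N9. C3-H3 breaks and N9-H3 forms. In the drawn product N9 bears two hydrogens and a formal positive charge, and C3 bears a formal negative charge.

B: And the rest of the skeleton?

A: As drawn, the hydroxyl group stays where it is, and no other atom changes partners. The whole step is `Oc1cc[cH:3][nH:9]1>>OC1=CC=[C-:3][NH2+:9]1`.

B: How did the forecaster get from there to a barrier?

A: The forecaster reasoned that H3 would have to bridge two atoms that are directly bonded to each other. It expected that three-membered arrangement to be cramped and costly. The forecaster argued that a neutral ring would go over into a charge-separated species. It thought that the separated charges would be poorly stabilized without a surrounding medium. The forecaster held that the hydroxyl group would push electron density toward the ring and would give the emerging carbanion at C3 no help. It reasoned that the lone pair on N9 would have to be withdrawn from the ring's cyclic delocalization to take up H3.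

B: So it expected a product lying high above the reactant. What would that mean for the transition state?

A: The forecaster concluded that the transition state should look like the product. It expected a stretched bond from C3 to H3 and an already short bond from N9 to H3, and it guessed a length for each. For the height, the forecaster thought of other shifts of this kind that create an ylide from a delocalized ring.

B: Then the geometry. Where does H3 stand at the saddle point?

A: The reacting atoms C3, H3 and N9 form a ring of three atoms. The calculation gives lengths of 1.16 Å for N9-H3 and 1.44 Å for C3-H3 at the transition state. For reference, it gives C3-H3 at 1.09 Å at the reactant end of the path and N9-H3 at 1.03 Å at the product end of the path.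

B: Lengths alone say only part of it. How far have the bonds themselves changed?

A: A word on definitions: the charges are IAO charges and the bond orders are of Wiberg's kind, in the IAO basis, at B3LYP-D3(BJ)/def2-SVP. The calculation gives N9-H3 with a bond order of 0.54 at the transition state and C3-H3 with a bond order of 0.32. In terms of progress, N9-H3 stands at 62% of its change in bond order, and C3-H3 stands at 66% of its change in bond order.

B: And the ring bond that H3 crosses?

A: There the calculation gives C3-N9 with a bond order of 0.87.

B: Does one of the two bonds to H3 run away from the other?

A: C3-H3 and N9-H3 are about equally far along at the transition state, and along the path the bonds change in one stage. The calculation also gives a synchronicity of 0.96 at the transition state.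

B: What about the charges on the way?

A: The calculation starts from C3 with a charge of -0.12 e at the reactant end of the path and H3 with a charge of 0.14 e. At the saddle point it finds C3 with a charge of -0.34 e at the transition state and H3 with a charge of 0.29 e. For the nitrogen it gives N9 with a charge of -0.24 e at the reactant end of the path, then N9 with a charge of -0.26 e at the transition state.

B: Now the energies. On what footing?

A: By convention, energies are given in electronic energy at ωB97M-V/def2-TZVP//B3LYP-D3(BJ)/def2-SVP in the gas phase, unless something else is named, and a barrier is counted from the minimum at the reactant end of the path. The calculation gives a reaction energy of 77.8 kcal/mol in electronic energy between the minima at the two ends of the path at ωB97M-V/def2-TZVP//B3LYP-D3(BJ)/def2-SVP in the gas phase.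

B: And the climb to the saddle point?

A: For that the calculation gives a barrier of 89.9 kcal/mol in electronic energy above the minimum at the reactant end of the path at ωB97M-V/def2-TZVP//B3LYP-D3(BJ)/def2-SVP in the gas phase.

B: Go through the guesses one at a time. The position of the transition state?

A: On that point, the blind forecast that the transition state would be late holds: the transition state is late.

B: The new bond to nitrogen?

A: The blind forecast of 1.28 Å for N9-H3 at the transition state came out 0.12 Å too long, which counts as a hit.

B: The bond to carbon?

A: The forecast of 1.38 Å for C3-H3 came out 0.06 Å too short, which counts as a hit.

B: And the height?

A: The blind forecast of 72.0 kcal/mol for the barrier in electronic energy above the minimum at the reactant end of the path at ωB97M-V/def2-TZVP//B3LYP-D3(BJ)/def2-SVP in the gas phase came out 17.9 kcal/mol too low.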